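In `C=[CH:7][C:5]#[C:1]O` the triple bond C1-C5 carries a hydroxyl group on C1 and a vinyl group on C5. C7 is the inner carbon of that vinyl group: it is bonded to C5, to H7 and, by a double bond, to the terminal methylene carbon. The product `[H]/[O+]=[C-:1]\[CH:5]=[C:7]=C` keeps the same chain of atoms but holds the former H7 on C5. The step is thus the passage of one hydrogen between two neighbouring carbons: C7-H7 breaks and C5-H7 forms. As drawn, C7-C5 rises to a double bond, so that C7 becomes the central carbon of an allene, C1-C5 drops from a triple to a single bond, and the bond from C1 to the oxygen rises to a double bond, while C1 is left with two bonding partners, C5 and the oxygen, and bears a formal negative charge beside a formal positive charge on the oxygen. At the saddle point C5, H7 and C7 form a three-membered ring; C1 stands outside it, joined to C5.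

The saddle point and the minima on both sides were optimised at B3LYP-D3(BJ)/def2-SVP, and every other level is a single point on those structures. How high is the barrier for this hydrogen shift, what does the carbene-like product cost, and by how much does the barrier differ between the levels? For the convention, energies are given in electronic energy at B3LYP-D3(BJ)/def2-SVP in the gas phase, unless something else is named, and a barrier is counted from the minimum at the reactant end of the path. For the climb at the geometry's own level the calculation finds a barrier of 75.0 kcal/mol in electronic energy above the minimum at the reactant end of the path at B3LYP-D3(BJ)/def2-SVP in the gas phase. The two ends of the path are separated by a reaction energy in electronic energy between the minima at the two ends of the path at B3LYP-D3(BJ)/def2-SVP in the gas phase that comes to 33.3 kcal/mol.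

Next comes the same functional and basis set, now with the dispersion term left out. The single points yield a barrier of 75.0 kcal/mol in electronic energy above the minimum at the reactant end of the path at B3LYP/def2-SVP//B3LYP-D3(BJ)/def2-SVP in the gas phase, and going from B3LYP-D3(BJ)/def2-SVP to B3LYP/def2-SVP//B3LYP-D3(BJ)/def2-SVP, in electronic energy in the gas phase, moves the barrier, counted from the minimum at the reactant end of the path, by 0.0 kcal/mol, which counts as about the same. Here the product end gives a reaction energy in electronic energy between the minima at the two ends of the path at B3LYP/def2-SVP//B3LYP-D3(BJ)/def2-SVP in the gas phase that comes to 33.5 kcal/mol.

The remaining level differs in both functional and basis set. Its single points give a barrier of 77.4 kcal/mol in electronic energy above the minimum at the reactant end of the path at ωB97M-V/def2-TZVP//B3LYP-D3(BJ)/def2-SVP in the gas phase, along with a reaction energy in electronic energy between the minima at the two ends of the path at ωB97M-V/def2-TZVP//B3LYP-D3(BJ)/def2-SVP in the gas phase that comes to 30.1 kcal/mol. Set against the geometry's own level, going from B3LYP-D3(BJ)/def2-SVP to ωB97M-V/def2-TZVP//B3LYP-D3(BJ)/def2-SVP, in electronic energy in the gas phase, raises the barrier, counted from the minimum at the reactant end of the path, by 2.4 kcal/mol.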